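`[H]/N=[C:7](/[N:1]=[CH:6]\N)[N:8](O)[CH3:5]`

Two bonds have to break, C5-H5 and N8-C7, and one new bond, C6-H5, has to form. In the reactant `[H]/N=[C:7](/[N:1]=[CH:6]\N)[N:8](O)[CH3:5]` the carbon C7 carries three nitrogen atoms: an imine nitrogen, N1, and N8. N8 bears a hydroxyl group and the methyl carbon C5, to which H5 is attached. N1 is doubly bonded to C6, and C6 carries an amino group. The hydrogen H5 is handed from C5 to C6, and the chain is cut between N8 and C7. In the same step C5-N8 rises to a double bond, C7-N1 rises to a double bond, and C6-N1 drops to a single bond. The fragments are `O[N:8]=[CH2:5]`, which keeps the hydroxyl group on N8, and `N=[C:7]=[N:1][CH2:6]N`, in which C7 stands between two double bonds. At the saddle point the reacting atoms H5, C5, N8, C7, N1 and C6 form a ring of six atoms.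

The saddle point and the minima on both sides of it were optimised at B3LYP-D3(BJ)/def2-SVP in the gas phase; each further level enters as a single point on these structures. How high is the barrier of this step, and by how much does the number differ when another level evaluates the same structures? On the convention of the energies: unless something else is named, an energy here is an electronic energy at B3LYP-D3(BJ)/def2-SVP in the gas phase, and a barrier is counted from the minimum at the reactant end of the path.

The shifts come before the barriers, with the level closest in name to the geometry's own taken at the start. Going from B3LYP-D3(BJ)/def2-SVP to B3LYP/def2-SVP//B3LYP-D3(BJ)/def2-SVP, in electronic energy in the gas phase, moves the barrier, counted from the minimum at the reactant end of the path, by 0.3 kcal/mol, which counts as about the same. For the next level, going from B3LYP-D3(BJ)/def2-SVP to M06-2X/def2-TZVP//B3LYP-D3(BJ)/def2-SVP, in electronic energy in the gas phase, raises the barrier, counted from the minimum at the reactant end of the path, by 6.1 kcal/mol. For the remaining one, going from B3LYP-D3(BJ)/def2-SVP to ωB97M-V/def2-TZVP//B3LYP-D3(BJ)/def2-SVP, in electronic energy in the gas phase, raises the barrier, counted from the minimum at the reactant end of the path, by 7.7 kcal/mol.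

Now the barriers themselves, in the same order of levels: with the saddle point and the minima on both sides kept as optimised at B3LYP-D3(BJ)/def2-SVP, the barrier in electronic energy above the minimum at the reactant end of the path in the gas phase comes to 48.5 kcal/mol at B3LYP-D3(BJ)/def2-SVP, 48.8 kcal/mol at B3LYP/def2-SVP, 54.5 kcal/mol at M06-2X/def2-TZVP and 56.2 kcal/mol at ωB97M-V/def2-TZVP.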